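`F[C@H:3]([CH:2]=[CH2:7])[C@H:9](c1ccccc1)[CH:5]=[CH2:6]`

A fluorine sits on C3 and a phenyl ring on C9 of `F[C@H:3]([CH:2]=[CH2:7])[C@H:9](c1ccccc1)[CH:5]=[CH2:6]`, and these two neighbouring carbons each carry a vinyl group: C2 and C7 on C3, C5 and C6 on C9. The chain C7, C2, C3, C9, C5, C6 runs through six carbons, with a double bond at each end.

What changes along that chain? The step as drawn is `F[C@H:3]([CH:2]=[CH2:7])[C@H:9](c1ccccc1)[CH:5]=[CH2:6]>>F/[CH:3]=[CH:2]/[CH2:7][CH2:6]/[CH:5]=[CH:9]/c1ccccc1`. C7-C6 forms and C3-C9 breaks. C2-C3 rises to a double bond, and so does C9-C5, while C7-C2 and C5-C6 each drop to a single bond. The fluorine stays on C3 and the phenyl ring on C9.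

The step drawn here, read from left to right, is a Cope rearrangement.

The saddle point and the minima on both sides were optimised at B3LYP-D3(BJ)/def2-SVP. At the saddle point the reacting atoms form a ring of six atoms, in a chair. Every other level here is a single point on those geometries.

How high is the barrier at each level? As a convention for what comes now, unless something else is named, an energy here is an electronic energy at B3LYP-D3(BJ)/def2-SVP in the gas phase and a barrier is counted from the reactant at its lowest located minimum. The geometry's own level gives a 28.1 kcal/mol barrier above the reactant at its lowest located minimum, in electronic energy at B3LYP-D3(BJ)/def2-SVP in the gas phase. One single point differs from that level in its basis set alone, and it yields a 28.5 kcal/mol barrier above the reactant at its lowest located minimum, in electronic energy at B3LYP-D3(BJ)/def2-TZVP//B3LYP-D3(BJ)/def2-SVP in the gas phase. A single point that omits the dispersion term and also changes the basis set comes to a 30.3 kcal/mol barrier above the reactant at its lowest located minimum, in electronic energy at B3LYP/6-31G(d)//B3LYP-D3(BJ)/def2-SVP in the gas phase. A different functional on the geometry's own basis set brings a 30.0 kcal/mol barrier above the reactant at its lowest located minimum, in electronic energy at PBE0-D3(BJ)/def2-SVP//B3LYP-D3(BJ)/def2-SVP in the gas phase. Two levels remain, each with its own functional and basis set. The first of them returns a 33.1 kcal/mol barrier above the reactant at its lowest located minimum, in electronic energy at M06-2X/6-31G(d)//B3LYP-D3(BJ)/def2-SVP in the gas phase, and the step also has a 36.3 kcal/mol barrier above the reactant at its lowest located minimum, in electronic energy at ωB97X-D/6-311+G(d,p)//B3LYP-D3(BJ)/def2-SVP in the gas phase.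

Where does the product lie against the reactant? In the same sequence, the step has a reaction energy of -5.6 kcal/mol between the reactant and the product, each at its lowest located minimum, in electronic energy at B3LYP-D3(BJ)/def2-SVP in the gas phase. Next comes a reaction energy of -5.5 kcal/mol between the reactant and the product, each at its lowest located minimum, in electronic energy at B3LYP-D3(BJ)/def2-TZVP//B3LYP-D3(BJ)/def2-SVP in the gas phase. Then stands a reaction energy of -8.0 kcal/mol between the reactant and the product, each at its lowest located minimum, in electronic energy at B3LYP/6-31G(d)//B3LYP-D3(BJ)/def2-SVP in the gas phase. The fourth entry is a reaction energy of -6.4 kcal/mol between the reactant and the product, each at its lowest located minimum, in electronic energy at PBE0-D3(BJ)/def2-SVP//B3LYP-D3(BJ)/def2-SVP in the gas phase. The fifth is a reaction energy of -4.7 kcal/mol between the reactant and the product, each at its lowest located minimum, in electronic energy at M06-2X/6-31G(d)//B3LYP-D3(BJ)/def2-SVP in the gas phase. The sixth is a reaction energy of -4.2 kcal/mol between the reactant and the product, each at its lowest located minimum, in electronic energy at ωB97X-D/6-311+G(d,p)//B3LYP-D3(BJ)/def2-SVP in the gas phase.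

What separates each barrier from the one at the geometry's own level? For the change of basis set, in electronic energy in the gas phase, the change from B3LYP-D3(BJ)/def2-SVP to B3LYP-D3(BJ)/def2-TZVP//B3LYP-D3(BJ)/def2-SVP moves the barrier, counted from the reactant at its lowest located minimum, by 0.4 kcal/mol: the two values count as about the same. Next, in electronic energy in the gas phase, the change from B3LYP-D3(BJ)/def2-SVP to B3LYP/6-31G(d)//B3LYP-D3(BJ)/def2-SVP raises the barrier, counted from the reactant at its lowest located minimum, by 2.2 kcal/mol. For the different functional on the same basis set, in electronic energy in the gas phase, the change from B3LYP-D3(BJ)/def2-SVP to PBE0-D3(BJ)/def2-SVP//B3LYP-D3(BJ)/def2-SVP raises the barrier, counted from the reactant at its lowest located minimum, by 1.9 kcal/mol. Of the two remaining levels, in electronic energy in the gas phase, the change from B3LYP-D3(BJ)/def2-SVP to M06-2X/6-31G(d)//B3LYP-D3(BJ)/def2-SVP raises the barrier, counted from the reactant at its lowest located minimum, by 5.0 kcal/mol. Finally, in electronic energy in the gas phase, the change from B3LYP-D3(BJ)/def2-SVP to ωB97X-D/6-311+G(d,p)//B3LYP-D3(BJ)/def2-SVP raises the barrier, counted from the reactant at its lowest located minimum, by 8.2 kcal/mol.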